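`C[C:4](C#N)=[N+:9]=[N-:1].C/[CH:2]=[N:6]/c1ccccc1`

Start with the ring of five atoms in which the bonds change: C4, N9, N1, N6 and C2. You will find all five in this reaction: `C[C:4](C#N)=[N+:9]=[N-:1].C/[CH:2]=[N:6]/c1ccccc1>>C[C@@:4]1(C#N)[N:9]=[N:1][N:6](c2ccccc2)[C@@H:2]1C`. As drawn, from left to right, this step is a 1,3-dipolar cycloaddition of a diazo compound to an imine.

Go through the left side with me. C4 is the diazo carbon: it carries a methyl group and a cyano group, and it is doubly bonded to N9, which is doubly bonded in turn to the terminal nitrogen N1. In the imine, C2 carries a methyl group and a hydrogen and is doubly bonded to N6, and N6 carries the phenyl ring. Now turn to the right side. The ring there has five atoms, two carbons and three nitrogens, and both ring carbons are drawn as stereocentres. C4 keeps its methyl group and its cyano group, C2 keeps its methyl group and its hydrogen, and N6 keeps its phenyl ring. Two bonds form, C4-C2 and N1-N6, and these are the bonds to keep your eye on. C4-N9 drops to a single bond, and C2-N6 drops to a single bond too.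

To follow the path you need two conventions. Here the level is B3LYP-D3(BJ)/def2-SVP in the gas phase, energies are told in electronic energy and a barrier is measured from the complex of the two partners, save where something else is named. Charges are IAO charges and bond orders are Wiberg bond orders in the IAO basis.

Look at C4-C2 and N1-N6 now. 25% into the stretch of the path in which the bonds change, the electronic energy at B3LYP-D3(BJ)/def2-SVP in the gas phase stands at 23.7 kcal/mol above the complex of the two partners; C4-C2 is 2.22 Å long (bond order 0.27), N1-N6 is 2.28 Å long (0.19).

Where does the transition state lie? The transition state is reached at 36% of the stretch of the path in which the bonds change. How high does it stand? The calculation gives a barrier of 26.1 kcal/mol at B3LYP-D3(BJ)/def2-SVP in the gas phase, in electronic energy, above the complex of the two partners. Right beside it stands a barrier of 27.2 kcal/mol at ωB97M-V/def2-TZVP//B3LYP-D3(BJ)/def2-SVP in the gas phase, in electronic energy, above the complex of the two partners. Is it early or late? Early or late is judged here by the bond orders: on average the two forming bonds have come 39% of their way at the transition state (early under 40%, late over 60%), which makes it early; the place on the way, in per cent of the stretch, is a second measure.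

Which of the two new bonds has come further there? At the transition state, N1-N6 is less advanced than C4-C2. And do C4-C2 and N1-N6 change together or one after the other? Along the path N1-N6 lags behind C4-C2. Where does each of them reach half of its change? C4-C2 reaches half of its change at 37% of the stretch of the path in which the bonds change, and N1-N6 reaches half of its change at 57% of that stretch. The path has a single stage.

Now C4-C2 and N1-N6 once more, where the stretch closes. 100% into the stretch of the path in which the bonds change, the electronic energy at B3LYP-D3(BJ)/def2-SVP in the gas phase stands at 2.1 kcal/mol below the complex of the two partners; C4-C2 is 1.54 Å long (bond order 0.95), N1-N6 is 1.41 Å long (1.05). The path goes on beyond the point at 100% of that stretch: the energy there is still 11.7 kcal/mol above the minimum at the product end of the path. Over the whole step the calculation finds a reaction energy of -13.8 kcal/mol at B3LYP-D3(BJ)/def2-SVP in the gas phase, in electronic energy, between the minima at the two ends of the path.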